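I start from the drawing: `CC(=O)/[CH:5]=[N+:8](/C)[O-:2].COC[C:1]#[N:9]>>COC[C:1]1=[N:9][C@@H:5](C(C)=O)[N:8](C)[O:2]1`. C5 carries a hydrogen and an acetyl group, and it is double-bonded to N8. N8 carries a methyl group and O2. It bears the positive charge, and O2 bears the negative one. C1 is the nitrile carbon, with a methoxymethyl group beside it, and N9 is its triple-bonded partner. So C5 has to bond to N9, and O2 has to bond to C1. Those two new bonds close a ring of five atoms: C1, N9, C5, N8 and O2. C5-N8 drops to a single bond, and C1-N9 drops to a double bond. The step drawn here, read from left to right, is a 1,3-dipolar cycloaddition of a nitrone to a nitrile.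

How high is the barrier of this step? Is it one number? How far does it move with the kind of energy, with the level, with the medium?

I need an energy now. What follows is electronic energy at ωB97M-V/def2-TZVP on geometries from B3LYP-D3(BJ)/def2-SVP in the gas phase wherever nothing else is named, with each barrier counted from the separated molecules. The saddle point stands at a 13.1 kcal/mol barrier in electronic energy above the separated molecules at ωB97M-V/def2-TZVP//B3LYP-D3(BJ)/def2-SVP in the gas phase.

I go through the kinds of energy one at a time. Zero-point energy comes next, and I write down a 14.1 kcal/mol barrier in electronic energy with zero-point energy above the separated molecules at ωB97M-V/def2-TZVP//B3LYP-D3(BJ)/def2-SVP in the gas phase. For enthalpy I write down a 13.6 kcal/mol barrier in enthalpy above the separated molecules at ωB97M-V/def2-TZVP//B3LYP-D3(BJ)/def2-SVP in the gas phase. Free energy is the next kind, and here I have a 26.8 kcal/mol barrier in free energy (harmonic, 1 atm) above the separated molecules at ωB97M-V/def2-TZVP//B3LYP-D3(BJ)/def2-SVP in the gas phase.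

Now the soft vibrations. The treatment of low modes after Grimme gives each vibration an entropy between that of a harmonic oscillator and that of a free rotor, the softer the vibration the closer to the rotor, while zero-point energy and enthalpy stay harmonic. That treatment brings a 27.6 kcal/mol barrier in free energy (low modes after Grimme, 1 atm) above the separated molecules at ωB97M-V/def2-TZVP//B3LYP-D3(BJ)/def2-SVP in the gas phase.

I change the standard state. The harmonic treatment now brings a 24.9 kcal/mol barrier in free energy (harmonic, 1 M) above the separated molecules at ωB97M-V/def2-TZVP//B3LYP-D3(BJ)/def2-SVP in the gas phase. The Grimme treatment brings a 25.7 kcal/mol barrier in free energy (low modes after Grimme, 1 M) above the separated molecules at ωB97M-V/def2-TZVP//B3LYP-D3(BJ)/def2-SVP in the gas phase.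

Next I keep the geometries and change the level. Side by side, the barrier in electronic energy above the separated molecules in the gas phase, always with the saddle point and the minima on both sides as optimised at B3LYP-D3(BJ)/def2-SVP, comes to 11.2 kcal/mol at B3LYP-D3(BJ)/def2-SVP, 10.8 kcal/mol at M06-2X/6-31G(d), 9.2 kcal/mol at PBE0-D3(BJ)/def2-SVP, 16.8 kcal/mol at ωB97X-D/def2-TZVP and 13.1 kcal/mol at ωB97M-V/def2-TZVP.

I take each one against the geometry's own level. In electronic energy in the gas phase, the change from B3LYP-D3(BJ)/def2-SVP to M06-2X/6-31G(d)//B3LYP-D3(BJ)/def2-SVP moves the barrier, counted from the separated molecules, by 0.4 kcal/mol, which counts as about the same. Next, in electronic energy in the gas phase, the change from B3LYP-D3(BJ)/def2-SVP to PBE0-D3(BJ)/def2-SVP//B3LYP-D3(BJ)/def2-SVP lowers the barrier, counted from the separated molecules, by 2.0 kcal/mol. Then, in electronic energy in the gas phase, the change from B3LYP-D3(BJ)/def2-SVP to ωB97X-D/def2-TZVP//B3LYP-D3(BJ)/def2-SVP raises the barrier, counted from the separated molecules, by 5.6 kcal/mol.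

The medium remains, and I have four shifts for it. Going from the gas phase to a conductor-like polarizable continuum model of acetonitrile at B3LYP-D3(BJ)/def2-SVP, in electronic energy, raises the barrier, counted from the separated molecules, by 4.4 kcal/mol. Next, going from the gas phase to the SMD (solvation model based on density) continuum model of acetonitrile at B3LYP-D3(BJ)/def2-SVP, in electronic energy, raises the barrier, counted from the separated molecules, by 3.8 kcal/mol. Then, going from the gas phase to a conductor-like polarizable continuum model of toluene at B3LYP-D3(BJ)/def2-SVP, in electronic energy, raises the barrier, counted from the separated molecules, by 2.5 kcal/mol. And finally, going from the gas phase to the SMD (solvation model based on density) continuum model of toluene at B3LYP-D3(BJ)/def2-SVP, in electronic energy, raises the barrier, counted from the separated molecules, by 2.4 kcal/mol.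

Where does the step lead? The path ends with a -14.2 kcal/mol reaction energy in electronic energy between the minima at the two ends of the path at B3LYP-D3(BJ)/def2-SVP in the gas phase. The step closes with a -18.9 kcal/mol reaction energy in electronic energy between the minima at the two ends of the path at ωB97M-V/def2-TZVP//B3LYP-D3(BJ)/def2-SVP in the gas phase.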